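`CO[C-:5]([CH:1]=[CH2:6])[N+:4]#[C:2]C>>CO[C:5]1=[CH:1][CH2:6][C:2](C)=[N:4]1`

`C[C:2]#[N+:4][C-:5](c1ccc([N+](=O)[O-])cc1)[CH:1]=[CH2:6]>>C[C:2]1=[N:4][C:5](c2ccc([N+](=O)[O-])cc2)=[CH:1][CH2:6]1`

As drawn, from left to right, either reaction is a 1,5-electrocyclisation of a C-vinyl nitrile ylide.

Same in both: a chain of five atoms, C6, C1, C5, N4, C2. C6 is a terminal methylene carbon, double-bonded to C1. C1 carries one hydrogen and is bonded to C5. C5 bears the formal negative charge and is bonded to N4, which bears the formal positive charge and is triple-bonded to C2. C2 carries a methyl group. The two ends of the chain are C2 and C6, and C2-C6 forms in both reactions. It is the one new bond, and no bond breaks in either drawing. In the same step, C5-C1 rises to a double bond and C1-C6 drops to a single bond. C2-N4 is drawn triple in each reactant and double in each product.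

The one change is the group on C5. The methoxy member, drawn on top, has a methoxy group there, joined through its oxygen. The 4-nitrophenyl member has a phenyl ring there, with a nitro group para to C5. C5 is the middle atom of the chain, two bonds from C2 through N4 and two bonds from C6 through C1. The group therefore sits on neither end of the new bond and on no neighbour of either end.

Each product holds an uncharged five-membered ring of four carbons and one nitrogen. In it, C2 keeps its methyl group, C5 keeps the varied group, and C6 is a ring methylene.

The barriers are given in electronic energy, in the gas phase; two barriers that lie 1.0 kcal/mol or less apart count as too close to call; both levels use one set of geometries, optimised at B3LYP-D3(BJ)/def2-SVP; for either member a barrier is the height above the reactant at its lowest located minimum.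

The methoxy member comes to a barrier of 10.1 kcal/mol at B3LYP-D3(BJ)/def2-SVP, the 4-nitrophenyl member to one of 11.7 kcal/mol; the gap is 1.6 kcal/mol, and the lower barrier is the methoxy member's.

At ωB97M-V/def2-TZVP, the methoxy member has a barrier of 7.8 kcal/mol and the 4-nitrophenyl member one of 9.0 kcal/mol; between the two lies a gap of 1.2 kcal/mol, the methoxy member being the lower.

Between B3LYP-D3(BJ)/def2-SVP and ωB97M-V/def2-TZVP the two barriers move by -2.3 kcal/mol (the methoxy member) and -2.7 kcal/mol (the 4-nitrophenyl member); with its sign, as the 4-nitrophenyl member's barrier less the methoxy member's, the gap reads +1.6 kcal/mol and then +1.2 kcal/mol: a move of 0.4 kcal/mol.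

Across 112 counted pairs of 98 reactions in this class, a gap moves by 0.4 kcal/mol in the median where a barrier moves by 2.3 kcal/mol (sizes alone), and by 0.8 kcal/mol or less in eight pairs of ten; the order that is called at B3LYP-D3(BJ)/def2-SVP, in 57 pairs, stands at ωB97M-V/def2-TZVP in 44, is turned round in none and is too close to call in 13; this pair is one of those counted.

As for a further pair of this class, the gap at ωB97M-V/def2-TZVP is estimated as the gap at B3LYP-D3(BJ)/def2-SVP, plus or minus 0.8 kcal/mol in eight cases of ten; the barriers themselves move at least twice as far: 2.3 kcal/mol in the median against 0.4 kcal/mol; how true either level is lies outside these numbers.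

Worked on this pair: a move of 0.4 kcal/mol, within the allowance of 0.8 kcal/mol; the pair's order holds: the methoxy member has the lower barrier at B3LYP-D3(BJ)/def2-SVP and at ωB97M-V/def2-TZVP.

How often such an estimate holds was counted on some computed cases of the class; for further cases it may hold less often.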